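`Clc1ccccc1[C:5]#[N+:1][S-:8].CS[CH:7]=[CH2:4]>>CS[C@@H:7]1[S:8][N:1]=[C:5](c2ccccc2Cl)[CH2:4]1`

`Fc1ccccc1[C:5]#[N+:1][S-:8].CS[CH:7]=[CH2:4]>>CS[C@H:7]1[S:8][N:1]=[C:5](c2ccccc2F)[CH2:4]1`

As drawn, from left to right, either reaction is a 1,3-dipolar cycloaddition of a nitrile sulfide to an alkene.

One atom separates the two drawings: the 2-chlorophenyl member carries chlorine on its aryl ring where the 2-fluorophenyl member carries fluorine. The rest of the two reactions is identical, so one account serves for both. The products are drawn with opposite configurations at C7, but the hand is arbitrary: each reaction gives both enantiomers. Each starts from an aryl nitrile sulfide, a chain of C5, N1 and S8 with the aryl ring on C5, drawn with a positive charge on N1 and a negative charge on S8. The partner in both is methyl vinyl sulfide: C7 carries the methylthio group and a hydrogen, and C4 is the methylene end of the double bond. Two bonds form, C5-C4 and S8-C7. No pair of atoms comes apart. C4-C7 drops to a single bond, and C5-N1, drawn triple in the nitrile sulfide, is drawn double in the product. The sulfur-nitrogen link stays. The aryl group sits directly on C5, an atom that gains a bond. The halogen itself lies further off, on the ring carbon next to the one joined to C5. Each product is a neutral five-membered ring of S8, N1, C5, C4 and C7, with the aryl group on C5 and the methylthio group on C7.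

Every barrier below is computed at B3LYP-D3(BJ)/def2-SVP in the gas phase; both kinds of energy are computed on one set of geometries, optimised at B3LYP-D3(BJ)/def2-SVP, with the harmonic frequencies from there; at 1.0 kcal/mol or less a gap counts as too close to call; for either member a barrier is the height above the separated molecules; zero-point-corrected means that the zero-point energy of the harmonic vibrations is added to the electronic energy.

In electronic energy the barrier is 2.6 kcal/mol for the 2-chlorophenyl member and 4.5 kcal/mol for the 2-fluorophenyl member: the two lie 1.9 kcal/mol apart, and the 2-chlorophenyl member has the lower barrier.

The barriers in the zero-point-corrected energy are 3.7 kcal/mol for the 2-chlorophenyl member and 5.3 kcal/mol for the 2-fluorophenyl member; between the two lies a gap of 1.6 kcal/mol, the 2-chlorophenyl member being the lower.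

With the change of the kind of energy the 2-chlorophenyl member's barrier moves by +1.1 kcal/mol and the 2-fluorophenyl member's by +0.8 kcal/mol: the gap (the 2-fluorophenyl member's barrier less the 2-chlorophenyl member's) goes from +1.9 kcal/mol to +1.6 kcal/mol and so moves by 0.3 kcal/mol.

Across 522 counted pairs of 364 reactions in this class, the sizes of the moves have these medians: 1.1 kcal/mol for a barrier, 0.1 kcal/mol for a gap; for eight of ten gaps the move is 0.3 kcal/mol or less; counted over the 284 pairs whose gap is called in electronic energy: the same order in the zero-point-corrected energy in 270, the other order in none, too close to call in 14; the count takes in this pair too.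

For a further pair of this class, take the gap in electronic energy as the estimate of the gap in the zero-point-corrected energy, usually to within 0.3 kcal/mol; a barrier by itself moves by 1.1 kcal/mol in the median, at least twice as far as a gap (0.1 kcal/mol); the 0.3 kcal/mol comes from the spread of the gaps' moves and says nothing of the error of the harmonic treatment.

Here the gap moves by 0.3 kcal/mol, which is within the allowance of 0.3 kcal/mol; and the order stands: the lower barrier is the 2-chlorophenyl member's in electronic energy and in the zero-point-corrected energy.

How often such an estimate holds was counted on some computed cases of the class; for further cases it may hold less often.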